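The step is drawn as follows: `[RhH2+:3]<-1<-2(<-[OH]C)(<-[CH2:5]=[CH:2]2C[C@@H]2[C@H](NCc3ccccc3)COC2=O)<-[P:6](C)(c2ccccc2[P:4]1(C)C)C>>[RhH+:3]<-1(<-[OH]C)(<-[P:4](C)(c2ccccc2[P:6]1(C)C)C)[C@H:2](C[C@@H]1[C@@H](COC1=O)NCc1ccccc1)[CH3:5]`. From the far end of the start, a benzyl group on nitrogen leads into a lactone ring, and a methylene links that ring to C2, where C2-C5 is the terminal alkene held side-on by Rh3. On Rh3 also sit H3 and a further hydride, and P4 and P6 form a chelate ring with the metal. The ligands of Rh3 at the start include bis(dimethylphosphino)benzene and methanol. The step is a hydride shift from a cationic rhodium dihydride to the end carbon of a bound alkene. The alkene starts lined up with the bond from Rh3 to H3, so no turn is in the barrier. The system carries one positive charge, and no counterion was included. Energies and geometries were produced by a neural network potential, OrbMol v2.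

A blind forecast came first; the forecaster was given the kind of step, the drawing and a short note on the start, and no number. It took the metal for a crowded centre, with the cationic charge making the alkene an electrophilic partner and H3 already aligned with C5, and it therefore judged the barrier small. Hydrides, it reasoned, migrated easily, as their spherical orbital could bond in two directions at once. It placed the former H3 on the terminal C5 and left the metal on C2, a secondary alkyl that carried some strain from the branched chain. That cost and the lost alkene contact trimmed the driving force, it argued, yet the new carbon-hydrogen bond and the eased crowding kept the step clearly downhill. Methanol, the pendant amine and the lactone, in its view, sat away from the changing bonds and only modulated the energy. The saddle point, it concluded, came early, with Rh3-H3 stretched only a little while H3 bridged to C5.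

OrbMol v2 approximates ωB97M-V/def2-TZVPD; a small network taught at that level on similar steps corrected its electronic energies. C5-H3 forms, and Rh3-H3 and Rh3-C5 pass into an agostic contact. Barriers start from the first minimum, in gas-phase electronic energy. The step has an activation barrier of 3.7 kcal/mol. A single starting conformer stands behind the barrier. The forecast of 6.0 kcal/mol for the barrier lay 2.3 kcal/mol too high. The end lies 2.0 kcal/mol below the start. The profile also holds 5.7 kcal/mol for the reverse step. On end minus start the forecaster named -11.0 kcal/mol, which is 9.0 kcal/mol too low.

In the end structure, Rh3 holds C2 by a single bond, and C5 is a terminal methyl carbon bearing the former H3, while methanol, the further hydride and both phosphorus atoms stay on the metal. Rh3-H3 is 1.58 Å at the start, 1.62 Å at the saddle and 1.84 Å at the end. For Rh3-H3 in the transition structure the guess came to 1.67 Å, 0.05 Å too long. Rh3-C5 is 2.26 Å at the start, 2.23 Å in the transition structure and 2.31 Å at the end. At the end C5-H3 stands at 1.19 Å. No length is given for C5-H3 in the transition state, where the method is less sure. At the end H3 and C5 are held by Rh3 in an agostic contact that is not drawn. The angle Rh3-H3-C5 reads about 90° in the transition state, against 70° at the start and 97° at the end. C2-C5 measures 1.42 Å in the transition structure, against 1.37 Å at the start and 1.49 Å at the end. Rh3-C2 is 2.14 Å at the saddle point and 2.05 Å at the end. At the saddle point Rh3-P4 comes to 2.32 Å; it is 2.37 Å at the start and 2.23 Å at the end. Rh3-P6 is 2.25 Å at the start, 2.30 Å in the transition state and 2.35 Å at the end. Electronic energies hold no zero-point energy, while a hydrogen moves in this step. Forms with the ligands rearranged were not computed. Just this step of the cycle was calculated.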